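Look at the bonds that have to be made and broken in `C[CH2:8][OH:3].C[C@H](c1ccccn1)[CH:1]=[O:9]>>C[CH:8]=[O:3].C[C@H](c1ccccn1)[CH2:1][OH:9]`. H8-C1 and H3-O9 form, while H8-C8 and O3-H3 break. C8-O3 rises to a double bond, and C1-O9 drops to a single bond. You can read all of that off the drawing: the alcohol hands over one hydrogen from carbon and one from oxygen, and the carbon and oxygen of the aldehyde group take them up. As drawn, from left to right, this step is an uncatalysed transfer of two hydrogens from an alcohol to a carbonyl group.

Now, what is the barrier of this step? Which kind of energy do you quote, and from which starting point do you count? Those questions are open, so fix a convention. Unless the sentence names something else, read every energy as electronic energy at ωB97M-V/def2-TZVP on geometries from B3LYP-D3(BJ)/def2-SVP in the gas phase and every barrier as measured from the separated molecules. On that footing the calculation gives a 26.4 kcal/mol barrier in electronic energy above the separated molecules at ωB97M-V/def2-TZVP//B3LYP-D3(BJ)/def2-SVP in the gas phase.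

What happens when you leave the bare electronic energy? Include the zero point and the computed value is a 23.9 kcal/mol barrier in electronic energy with zero-point energy above the separated molecules at ωB97M-V/def2-TZVP//B3LYP-D3(BJ)/def2-SVP in the gas phase. Move on to enthalpy, and the saddle point stands at a 23.0 kcal/mol barrier in enthalpy above the separated molecules at ωB97M-V/def2-TZVP//B3LYP-D3(BJ)/def2-SVP in the gas phase. Now free energy. The calculation places the step at a 35.9 kcal/mol barrier in free energy (harmonic, 1 atm) above the separated molecules at ωB97M-V/def2-TZVP//B3LYP-D3(BJ)/def2-SVP in the gas phase. Change the treatment of the low modes and you arrive at a 36.9 kcal/mol barrier in free energy (low modes after Grimme, 1 atm) above the separated molecules at ωB97M-V/def2-TZVP//B3LYP-D3(BJ)/def2-SVP in the gas phase.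

And the standard state? A standard state is the reference concentration of the dissolved species at which a free energy is quoted. Switch it, and the step comes to a 34.0 kcal/mol barrier in free energy (harmonic, 1 M) above the separated molecules at ωB97M-V/def2-TZVP//B3LYP-D3(BJ)/def2-SVP in the gas phase. With the same switch, the other treatment of the low modes brings you to a 35.0 kcal/mol barrier in free energy (low modes after Grimme, 1 M) above the separated molecules at ωB97M-V/def2-TZVP//B3LYP-D3(BJ)/def2-SVP in the gas phase.

So far every count began at the separated molecules. Where else can a count begin? The two partners meet in a complex, and that minimum at the reactant end is a starting point of its own. From there the calculation finds a 33.2 kcal/mol barrier in electronic energy above the complex of the two partners at ωB97M-V/def2-TZVP//B3LYP-D3(BJ)/def2-SVP in the gas phase. Free energy from the same complex comes out as a 31.0 kcal/mol barrier in free energy (harmonic, 1 atm) above the complex of the two partners at ωB97M-V/def2-TZVP//B3LYP-D3(BJ)/def2-SVP in the gas phase. How far apart do the two zeros lie? Counted from the complex of the two partners the barrier in electronic energy at B3LYP-D3(BJ)/def2-SVP in the gas phase is 9.5 kcal/mol higher than counted from the separated molecules. One caution: in a basis of this size each partner borrows the other's basis functions once the two are close, which lowers the complex and the transition state by a few kcal/mol against the separated molecules (basis-set superposition).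

Where does the step lead? The step shows a -0.8 kcal/mol reaction energy in electronic energy between the minima at the two ends of the path at ωB97M-V/def2-TZVP//B3LYP-D3(BJ)/def2-SVP in the gas phase. It also shows a -1.2 kcal/mol reaction energy in electronic energy between the minima at the two ends of the path at B3LYP-D3(BJ)/def2-SVP in the gas phase.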